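The groups around the reacting atoms can be read straight off the drawing: `[H]/N=[C:6](\C)[C:7](=C)[C:2](O)=[O:4]>>[H]/N=[C:6](\C)[O:4][C:2](O)=[C:7]=C`. Steps of two public data sets, computed anew, with the same pattern of forming, breaking and order-changing bonds between the same elements make up its class.

The reactant is an open-chain carboxylic acid. C2 is the acid carbon: it bears a hydroxyl group, the carbonyl oxygen O4 and C7. C7 bears a methylene end through a double bond and is joined by a single bond to C6. C6 is an imine carbon: it has a double bond to a nitrogen that carries one hydrogen, and it also bears a methyl group. C7 thus has three carbon neighbours and no hydrogen, and it is bonded to two carbons that each have a double bond to a heteroatom. O4 and C6 share no bond in the reactant; C2 and C7 lie between them on the chain. Neither molecule as drawn holds a ring, and neither carries a formal charge.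

One bond forms, one breaks and two change order. C6-O4 forms and C7-C6 breaks. C2-C7 rises to a double bond, and C2-O4 drops to a single bond. The imine unit, with its nitrogen, hydrogen and methyl group intact, passes from carbon C7 to oxygen O4. The hydroxyl group on C2 and the methylene end on C7 stay where they are as drawn. At the saddle point C6, C7, C2 and O4 form a ring of four atoms.

The product is an allene, with a chain of two double bonds running from the methylene end through C7 to C2. C2 now bears the hydroxyl group and O4, and O4 links C2 to C6.

Geometries from B3LYP-D3(BJ)/def2-SVP; on them electronic energies in the gas phase, barriers from the minimum at the reactant end of the path. This step's barrier reads 81.2 kcal/mol at B3LYP/def2-SVP and 82.1 kcal/mol at B3LYP-D3(BJ)/def2-SVP, a move by +0.9 kcal/mol. For that change the class's median is +0.3 kcal/mol over 241 steps computed alike; eight of ten lie between -0.4 kcal/mol and +0.7 kcal/mol; this step lies over the upper end of that span. A small median move, +0.3 kcal/mol: what counts on a next step of this class computed alike is the allowance, 0.7 kcal/mol around the barrier at B3LYP/def2-SVP with the median added: it held in eight of ten or more of these steps. On this step itself 81.2 kcal/mol with the median added gives 81.5 kcal/mol, 0.6 kcal/mol from the 82.1 kcal/mol at B3LYP-D3(BJ)/def2-SVP: within that allowance; that allowance is the span's longer side: a step can lie beyond the nearer end of the span and within the allowance; with nothing added the two barriers lie 0.9 kcal/mol apart; this step is one of the 241 steps counted.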